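A: Start with what is drawn. `O=[N+]([O-])[C:4](/[CH:6]=[CH:7]/COC[CH:3]=[CH2:5])=[CH2:1]>>O=[N+]([O-])[C:4]1=[CH:6][C@@H:7]2COC[C@@H:3]2[CH2:5][CH2:1]1` The nitro group sits on C4, with its nitrogen drawn positive and one of its oxygens negative. C4 also carries the methylene end C1 through a double bond, and a single bond leads from C4 to C6.

B: And what sits on C6?

A: C6 is double-bonded to C7, and each of the two carries one hydrogen. C7 carries a methylene group, which leads to an ether oxygen, a second methylene group and then C3. C3 is double-bonded to the methylene end C5.

B: So the reactant has three carbon-carbon double bonds. Which bonds must form?

A: C7-C3 forms, and C1-C5 forms. In the same step C6-C4 rises to a double bond, C7-C6 drops to a single bond, C4-C1 drops to a single bond and C3-C5 drops to a single bond.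

B: What does the product hold as drawn?

A: A six-membered carbon ring, with the nitro group on its one double bond, fused to a five-membered ring that holds the ether oxygen.

B: Name the step as drawn.

A: As drawn, from left to right, this step is an intramolecular Diels-Alder reaction.

B: What are the terms of the calculation?

A: The setting, unless another is named: electronic energy, B3LYP-D3(BJ)/def2-SVP, the gas phase, with a barrier measured from the minimum at the reactant end of the path. Also, by bond order is meant the Wiberg bond order in the IAO basis.

B: Take C7-C3 and C1-C5. Where do they stand on the way to the saddle point?

A: At 24% of the stretch of the path in which the bonds change, the electronic energy at B3LYP-D3(BJ)/def2-SVP in the gas phase is 11.4 kcal/mol above the minimum at the reactant end of the path, with C7-C3 at 2.56 Å (bond order 0.11), C1-C5 at 2.42 Å (0.17).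

B: Where does the transition state lie?

A: The transition state lies at 41% of the stretch of the path in which the bonds change. The ring fusion there, at C7-C3, is cis.

B: How high is it?

A: The saddle point gives a barrier that comes to 14.1 kcal/mol above the minimum at the reactant end of the path, in electronic energy at B3LYP-D3(BJ)/def2-SVP in the gas phase. Beside it stands a barrier that comes to 19.4 kcal/mol above the minimum at the reactant end of the path, in electronic energy at ωB97M-V/def2-TZVP//B3LYP-D3(BJ)/def2-SVP in the gas phase.

B: Early or late, judged by the bonds?

A: Early or late is judged here by the bond orders: on average the two forming bonds have come 32% of their way at the transition state (early under 40%, late over 60%), which makes it early; the place on the way, in per cent of the stretch, is a second measure. Also, along the path the bonds change in one stage.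

B: Beyond the saddle point, what of C7-C3 and C1-C5?

A: At 75% of the stretch of the path in which the bonds change, the electronic energy at B3LYP-D3(BJ)/def2-SVP in the gas phase is 6.4 kcal/mol below the minimum at the reactant end of the path, with C7-C3 at 2.06 Å (bond order 0.70), C1-C5 at 1.74 Å (0.88). The point at 75% of that stretch is not the path's end: its energy stands 36.8 kcal/mol above the minimum at the product end of the path. The step carries a reaction energy of -43.2 kcal/mol between the minima at the two ends of the path, in electronic energy at B3LYP-D3(BJ)/def2-SVP in the gas phase.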